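`N#CC[C:6]#[N+:3][S-:5].N#CC[N:2]=[CH2:1]`

A cyanomethyl group sits on C6 and a second one on N2 in the reaction as drawn, `N#CC[C:6]#[N+:3][S-:5].N#CC[N:2]=[CH2:1]>>N#CC[C:6]1=[N:3][S:5][CH2:1][N:2]1CC#N`. As drawn, from left to right, this step is a 1,3-dipolar cycloaddition of a nitrile sulfide to an imine.

What is each molecule? The nitrile sulfide `N#CC[C:6]#[N+:3][S-:5]` has C6 triple-bonded to N3; N3 carries a formal positive charge and is bonded to S5, which carries a formal negative charge. The imine `[CH2:1]=[N:2]CC#N` has N2 double-bonded to C1, a methylene end with two hydrogens. The product `N#CCC1=NSCN1CC#N` is a single molecule with a five-membered ring and no formal charges.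

Which bonds are new on the product side? C6-N2 forms, joining the two atoms that bear the cyanomethyl groups. S5-C1 forms, joining the sulfur end of the one molecule to the methylene end of the other.

Which bonds are gone? No pair of atoms bonded on the left stands apart on the right. C6-N3 is a triple bond on the left and a double bond on the right. N2-C1 drops to a single bond.

What sits at the remaining positions of the ring? N3 and S5 bear no group outside it, and C1 bears two hydrogens.

By reaction energy is meant the difference between the separate, relaxed molecules of the two sides; the energies are electronic, in the gas phase; the geometries come from B3LYP-D3(BJ)/def2-SVP and stay the same at both levels.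

This step's reaction energy is -50.3 kcal/mol at B3LYP-D3(BJ)/def2-SVP and -46.4 kcal/mol at B3LYP-D3(BJ)/def2-TZVP; that is a shift of +3.9 kcal/mol.

For this class (69 counted steps), the same change of level shifts the reaction energy by +5.1 kcal/mol in the median, by +3.6 kcal/mol to +6.6 kcal/mol in eight of ten; this step is among those counted and lies inside that span.

As to a further step of the class, the estimate of the reaction energy at B3LYP-D3(BJ)/def2-TZVP is the value at B3LYP-D3(BJ)/def2-SVP plus 5.1 kcal/mol, with a margin of 1.5 kcal/mol, that span's farthest reach from its median; that margin is on the change of level alone.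

On this step: -50.3 kcal/mol plus 5.1 kcal/mol gives -45.2 kcal/mol, where B3LYP-D3(BJ)/def2-TZVP gives -46.4 kcal/mol, 1.2 kcal/mol away, inside the margin.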